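The forecaster had the drawn structures, the list of bonds that change, the method and the medium, and was given no number from the calculation. The structures are these: carbon monoxide, `[C-:7]#[O+:1]`, and acetyl isocyanate, `C[C:4](=O)[N:3]=C=O`, combine to one product, `C[C:4](=O)[C:7](=[O:1])[N:3]=C=O`. Read off the drawings, the carbon of carbon monoxide is placed between the acetyl carbon and the isocyanate nitrogen. C7-C4 forms, C7-N3 forms, and C4-N3 breaks. The three reacting atoms C7, C4 and N3 make a ring of three atoms at the saddle point. There is no metal and no other helper in the drawing.

The forecaster reasoned that C7 would have two jobs at once, attacking C4 with its lone pair and taking over N3 as that nitrogen lets go of C4. It thought the carbonyl group on C4 should make that carbon somewhat open to attack. The forecaster argued that N3 would be conjugated to the carbonyl groups on both sides of it, so that the breaking bond should resist stretching. Carbon monoxide was thought to be a poor partner toward a neutral molecule, whichever role it was asked to play. The forecaster concluded that the barrier should be high, since two bonds to one small atom would have to form while a conjugated bond breaks. It judged that the gas phase would offer no charge separation to help. For the geometry, the forecaster pictured a triangle in which the old bond would be long but still present and both new bonds partly made. It expected a transition state near the middle between the two sides.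

Now the saddle point itself. The calculation gives lengths of 1.70 Å for C7-C4 and 2.08 Å for C7-N3 and 1.93 Å for C4-N3 at the transition state. A word on what the next quantities mean: the bond orders are of Wiberg's kind, in the IAO basis and the charges are IAO charges, at B3LYP-D3(BJ)/def2-SVP on the data set's geometries. On how far each bond has come, C7-C4 has made 76% of its change in bond order at the transition state, and C4-N3 has made 66% of its change in bond order. For the second new bond, C7-N3 has made 25% of its change in bond order. Of the two bonds to C7, at the transition state, C7-N3 is less advanced than C7-C4. The calculation also gives a bond order of 2.33 for C7-O1 at the transition state. For the triangle as a whole, on average the three forming and breaking bonds stand at 56% of their change in bond order.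

The question of height comes next, and it needs a convention: unless something else is named, an energy here is an electronic energy at B3LYP-D3/TZVP in the gas phase, and a barrier is counted from the separate reactants, each as the data set optimised it on its own. The energies are the RGD1 data set's own, at B3LYP-D3/TZVP; the set assigned the saddle point to this reaction with a trained classifier and reports no path followed from it at a DFT level; bond orders and charges are ours, at B3LYP-D3(BJ)/def2-SVP on the data set's geometries. For the insertion the calculation gives a 46.9 kcal/mol barrier in electronic energy at B3LYP-D3/TZVP in the gas phase (above the separate reactants, each as the data set optimised it on its own). Between the two sides it gives a reaction energy of -3.3 kcal/mol in electronic energy at B3LYP-D3/TZVP in the gas phase (between the molecules of the two sides, each as the data set optimised it on its own). For the back reaction, in which the product gives up carbon monoxide again, it gives a reverse barrier of 50.2 kcal/mol in electronic energy at B3LYP-D3/TZVP in the gas phase (above the product as the data set optimised it on its own).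

That leaves the guesses, one at a time. On the height: the blind forecast of 47.0 kcal/mol for the barrier in electronic energy at B3LYP-D3/TZVP in the gas phase (above the separate reactants, each as the data set optimised it on its own) came out 0.1 kcal/mol too high, which counts as a hit. On where the saddle point sits between the two sides: the blind forecast that the transition state would be central holds: the transition state is central. On the new carbon-carbon bond: the blind forecast of 1.76 Å for C7-C4 at the transition state came out 0.06 Å too long, which counts as a hit. On the old bond between acetyl carbon and nitrogen: the forecast of 1.98 Å for C4-N3 came out 0.05 Å too long, which counts as a hit.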